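When one diazo compound meets four alkynes that differ in a single group, which quantity changes along with the barrier?

The reaction, drawn here for the 2-furyl member, is `CC[CH:9]=[N+:5]=[N-:6].C[C:3]#[C:7]c1ccco1>>CC[C@@H:9]1[N:5]=[N:6][C:7](c2ccco2)=[C:3]1C`. In all four members the diazo compound is `CC[CH:9]=[N+:5]=[N-:6]`, and the alkyne carries a methyl group on C3 and the varied group on C7. Two bonds form, C9-C3 and N6-C7, and the reacting atoms C9, N5, N6, C7 and C3 form a ring of five atoms at the transition state. As drawn, C9-N5 drops to a single bond, and C3-C7 goes from a triple to a double bond. The 2-furyl product is `CC[C@@H:9]1[N:5]=[N:6][C:7](c2ccco2)=[C:3]1C`, a ring of five atoms in which C9 is the one saturated atom and bears the ethyl group.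

What separates the members? The varied group stands directly on C7, one of the two alkyne carbons that take up a new bond. C7 takes up a nitrogen, and C3 takes up a carbon. The groups fall into two pairs as drawn. In `C[C:3]#[C:7]c1ccco1` and `C[C:3]#[C:7]c1ncco1`, C7 bears a ring of five atoms through a ring carbon. In the 2-furyl member that carbon stands next to the ring oxygen, and in the oxazol-2-yl member it stands between the ring oxygen and the ring nitrogen. In `C[C:3]#[C:7]C(F)F` and `C[C:3]#[C:7]CC#N`, C7 bears a saturated carbon. The difluoromethyl group has two fluorine atoms on that carbon, and the cyanomethyl group is a methylene end that carries a cyano group.

How high is the climb to the transition state in each pair? For what comes next, unless something else is named, an energy here is an electronic energy at ωB97M-V/def2-TZVP on geometries from B3LYP-D3(BJ)/def2-SVP in the gas phase and a barrier is counted from the complex of the two partners. In the ring-bearing pair, the barrier in electronic energy above the complex of the two partners at ωB97M-V/def2-TZVP//B3LYP-D3(BJ)/def2-SVP in the gas phase for the 2-furyl member, 19.0 kcal/mol, and that for the oxazol-2-yl member, 19.2 kcal/mol, are about the same. In the pair with a saturated carbon on C7, the barrier in electronic energy above the complex of the two partners at ωB97M-V/def2-TZVP//B3LYP-D3(BJ)/def2-SVP in the gas phase for the difluoromethyl member, 17.5 kcal/mol, and that for the cyanomethyl member, 18.2 kcal/mol, are about the same. The calculation finds a range of 1.7 kcal/mol between the lowest and the highest value of the barrier in electronic energy above the complex of the two partners at ωB97M-V/def2-TZVP//B3LYP-D3(BJ)/def2-SVP in the gas phase in the series.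

Now to the other quantities, one at a time. Every member ends in the same kind of ring, with the varied group on C7 beside N6. What energy separates the two ends of the path in each member? In rising order of the reaction energy in electronic energy between the minima at the two ends of the path at ωB97M-V/def2-TZVP//B3LYP-D3(BJ)/def2-SVP in the gas phase: the cyanomethyl member, -56.3 kcal/mol, and the difluoromethyl member, -56.0 kcal/mol, and the oxazol-2-yl member, -55.8 kcal/mol, about the same; the 2-furyl member, -54.0 kcal/mol.

The next quantity is a length. Each new bond has a length at the transition state, and N6-C7 ends on the carbon that bears the varied group. How long is it in each member? In rising order of the length of N6-C7 at the transition state: the cyanomethyl member, 2.33 Å, and the difluoromethyl member, 2.34 Å, about the same; the 2-furyl member, 2.40 Å; the oxazol-2-yl member, 2.44 Å.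

The other new bond, C9-C3, ends on the carbon that bears the methyl group in all four members. What does the ring-bearing pair show for it? The optimised structures have a C9-C3 distance of 2.25 Å at the transition state of the 2-furyl member and a C9-C3 distance of 2.20 Å at the transition state of the oxazol-2-yl member. And the pair with a saturated carbon on C7? There the structures have a C9-C3 distance of 2.27 Å at the transition state of the difluoromethyl member and a C9-C3 distance of 2.29 Å at the transition state of the cyanomethyl member.

The last quantity comes from the electrons shared between the atoms. By bond order is meant the Wiberg bond order in the IAO basis, at B3LYP-D3(BJ)/def2-SVP. How far have the two new bonds come at the saddle point, member by member? C9-C3 stands at 29% of its change in bond order at the transition state of the 2-furyl member, and N6-C7 stands at 20% of its change in bond order. Beside it, C9-C3 stands at 32% of its change in bond order at the transition state of the oxazol-2-yl member, and N6-C7 stands at 18% of its change in bond order. Among the saturated groups, C9-C3 stands at 29% of its change in bond order at the transition state of the difluoromethyl member, and N6-C7 stands at 21% of its change in bond order. With the cyano group on its chain, C9-C3 stands at 28% of its change in bond order at the transition state of the cyanomethyl member, and N6-C7 stands at 21% of its change in bond order.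

Where, then, does the saddle point lie on the path? In the calculation, the transition state is early in all four members.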